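I read the groups on the reacting atoms straight off the drawing: `COC(=O)[C:6](/[CH:1]=[N:4]/C1OCCO1)=[N+:3]=[N-:9]>>COC(=O)[c:6]1[cH:1][n:4](C2OCCO2)[n:9][n:3]1`. C6 is the diazo carbon, and it carries the methyl ester group, attached through the ester's carbonyl carbon. Its other neighbour is C1, a carbon with one hydrogen on it. C1 is double-bonded to N4, so the reactant holds an imine right next to the diazo carbon. N4 carries the substituent of that imine: a dioxolane ring, attached through the ring carbon that sits between the two oxygens. That ring carbon also has one hydrogen. N3 and N9 are the two nitrogens of the diazo group. N3 is attached to C6 and has the formal plus charge; N9 is the end atom, has the formal minus charge and carries nothing else.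

The step drawn here, read from left to right, is a ring closure of an alpha-diazoimine to a 1,2,3-triazole.

The new bond is N4-N9, and it is the one bond that forms. It joins the end of the diazo group to the imine nitrogen, so the chain N9, N3, C6, C1, N4 closes on itself. The product ring has five atoms: C6, C1, N4, N9 and N3. All five were in that chain from the start. The step takes in no other molecule and gives nothing off, so reactant and product are isomers, and no bond breaks outright.

The rest is bookkeeping on the same atoms. Written with localised bonds, the product has N4-C1 and C6-N3 each dropped to a single bond, and C1-C6 gains double-bond character. The formal charges of the diazo group are gone: the product as drawn is neutral at every atom. N3 and N9 end up as neighbouring ring nitrogens with no substituent on either.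

The groups stay where they were. The methyl ester group remains on C6, now a ring carbon beside N3. The hydrogen remains on C1, and the dioxolane ring remains on N4, which is now bonded to C1, to N9 and to the dioxolane carbon. None of the bonds inside the ester group or the dioxolane ring changes in the drawing.

Counted from the minimum at the reactant end of the path, the energies are electronic, at B3LYP-D3(BJ)/def2-SVP in the gas phase; how far a bond has come is measured by the share made of its change in Wiberg bond order from end to end of the path. The step has a barrier of 7.9 kcal/mol and a reaction energy of -14.7 kcal/mol. The saddle point has N4-N9 at 2.21 Å (bond order 0.33). The forming bond has come 24% of its way at the saddle point; the 76 steps of its class computed alike show a median of 20%, eight of ten between 16% and 23%: this step lies at the upper edge of that span, within a point of its end. Up to a reaction energy of -20.9 kcal/mol, their median, these steps make up the more downhill half, with saddle points at a median of 19%; the other half at 22%: in this class the bonds have come less far at the saddle points of the more downhill steps; this step is of the less downhill half. Beside two other classes computed alike, from the most downhill on, each with its median reaction energy and the median of how far the bonds have come at its saddle points: a 1,3-dipolar cycloaddition of a sulfine (a thiocarbonyl oxide) to an alkyne, 656 steps: -56.8 kcal/mol, 30%; this step's class, 76 steps: -20.9 kcal/mol, 20%; a loss of carbon dioxide from a 1,3,4-oxathiazol-2-one to a nitrile sulfide, 210 steps: +8.4 kcal/mol, 62%. On a next step of this step's class allow for 4 points to either side of the class's median: eight of ten or more of its steps lie within that; less far the more downhill that next step is. At the more reliable ωB97M-V/def2-TZVP the median reaction energy for the 1,3-dipolar cycloaddition of a sulfine to an alkyne would be about -49 kcal/mol in place of -56.8 kcal/mol. At ωB97M-V/def2-TZVP the median reaction energy for the loss of carbon dioxide from a 1,3,4-oxathiazol-2-one to a nitrile sulfide would be about +17 kcal/mol in place of +8.4 kcal/mol.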